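`C[C:1](=[O:5])/[CH:9]=[CH:8]/Cl.C/[CH:3]=[CH:7]\c1cc(F)cc(F)c1`

I start with what sits on the reacting atoms. C8 carries a chlorine and is double-bonded to C9. C9 is joined to C1. C1 carries a methyl group and the carbonyl oxygen O5. In the other partner, C3 and C7 are double-bonded. C3 carries a methyl group, and C7 carries a phenyl ring with two fluorines.

I write the step down as drawn: `C[C:1](=[O:5])/[CH:9]=[CH:8]/Cl.C/[CH:3]=[CH:7]\c1cc(F)cc(F)c1>>C[C:1]1=[CH:9][C@H:8](Cl)[C@@H:7](c2cc(F)cc(F)c2)[C@@H:3](C)[O:5]1`.

As drawn, from left to right, this step is a hetero-Diels-Alder reaction of a heterodiene with an alkene.

Two bonds form: C8-C7 and O5-C3. The drawn product has a ring of six atoms: C1, C9, C8, C7, C3 and O5. C8-C9 drops to a single bond. C1-O5 drops to a single bond. C7-C3 drops to a single bond. C9-C1 rises to a double bond. That much I can commit to from the drawing.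

What would one expect from the structures alone? The forecaster reasoned that the chlorine and the carbonyl would make C8 the most electrophilic site. The forecaster reasoned that C7 would be the richest carbon of the alkene. The forecaster expected C8-C7 to close before O5-C3. The forecaster expected a single saddle with no intermediate, and so one stage. The forecaster judged the transition state central. The forecaster inferred the height of the barrier from the two withdrawing groups in the heterodiene (the chlorine and the carbonyl) and the mildly activated alkene.

Now I turn to the calculation. The setting, unless another is named: electronic energy, B3LYP-D3(BJ)/def2-SVP, the gas phase, with a barrier measured from the complex of the two partners. The bond orders are of Wiberg's kind, in the IAO basis.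

I keep my eye on C8-C7 and O5-C3. Once 5% of the stretch of the path in which the bonds change lies behind, the electronic energy at B3LYP-D3(BJ)/def2-SVP in the gas phase has come to 14.5 kcal/mol above the complex of the two partners; C8-C7 measures 2.62 Å (bond order 0.06), O5-C3 measures 2.40 Å (0.06).

I take the same two bonds again, at the next point I want. Once 50% of that stretch lies behind, the energy has come to 28.1 kcal/mol; C8-C7 measures 2.14 Å (bond order 0.40), O5-C3 measures 2.00 Å (0.37).

The path goes on beyond the point at 50% of that stretch: the energy there is still 48.0 kcal/mol above the minimum at the product end of the path. The whole step carries a reaction energy that comes to -19.9 kcal/mol in electronic energy between the minima at the two ends of the path at B3LYP-D3(BJ)/def2-SVP in the gas phase.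

Where does the transition state lie? The transition state lies at 51% of the stretch of the path in which the bonds change.

Now I weigh the forming bonds at that saddle. The blind forecast that the transition state would be central holds: the two forming bonds have made 42% of their change in bond order at the transition state, on average: by that measure (under 40% early, over 60% late) it is central; where it lies on the way, in per cent of the stretch, is another measure.

Do C8-C7 and O5-C3 change one after the other? The blind forecast that C8-C7 would change before O5-C3 along the path does not hold: along the path C8-C7 and O5-C3 change together.

And at the saddle itself? At the transition state, C8-C7 and O5-C3 are about equally far along.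

I note the shape of the path next. The blind forecast that the path would run in one stage holds: along the path the bonds change in one stage.

How high is the barrier? The calculation gives a barrier of 31.7 kcal/mol in electronic energy above the complex of the two partners at ωB97M-V/def2-TZVP//B3LYP-D3(BJ)/def2-SVP in the gas phase. Beside it stands a barrier of 28.2 kcal/mol in electronic energy above the complex of the two partners at B3LYP-D3(BJ)/def2-SVP in the gas phase. The blind forecast of 21.0 kcal/mol for the barrier in electronic energy above the complex of the two partners at B3LYP-D3(BJ)/def2-SVP in the gas phase lies 7.2 kcal/mol under the calculated value.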